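`C(C(=O)/[CH:3]=[CH:9]/C[C@H]1OC(C=CC1)=O)Cc1cc(Oc2ccccc2)ccc1`

On the alkene C3-C9 of the substrate, `C(C(=O)/[CH:3]=[CH:9]/C[C@H]1OC(C=CC1)=O)Cc1cc(Oc2ccccc2)ccc1`, C3 bears a ketone carbonyl group and C9 bears a methylene group that links it to the lactone ring. The cyclopentadiene, `[CH:4]1C[CH:8]=[CH:2][CH:7]=1`, offers C4, C7, C2 and C8, with C4 and C8 at the ends of the diene and a ring methylene group joining them. The product is `c1cc(cc(c1)CCC(=O)[C@H:3]1[C@@H:9]([C@H:4]2[CH:7]=[CH:2][C@@H:8]1C2)C[C@H]1OC(=O)C=CC1)Oc1ccccc1`. Two bonds form, C9-C4 and C3-C8. C3-C9, C4-C7 and C2-C8 each drop to a single bond, and C7-C2 rises to a double bond. As drawn, the step is a Diels-Alder reaction.

The forecaster was shown the structures, the bonds that change, the method and the questions, but no number. The forecaster reasoned that the ketone group polarised the alkene and made C9 the electrophilic end. The forecaster expected the largest coefficient of the acceptor orbital at C9. C9-C4 should then be the shorter forming bond at the transition state. It thought the methylene group on C9 would reduce the polarisation slightly, so the difference between the two distances should be moderate. The forecaster reasoned that the barrier should resemble that of a simple enone adding to a highly reactive diene. The alkyl group on C9 should raise it somewhat, and contact with the large substrate should give some of that back. The neural network potential OrbMol v2 provided the structures and energies. The potential stands in for ωB97M-V/def2-TZVPD. Energies and geometries both carry a correction from a small network trained on similar steps at the potential's target DFT level.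

How long are the forming bonds at the transition state? The optimised structure has 2.07 Å for C9-C4 and 2.35 Å for C3-C8 in the transition structure. The forecast of 2.11 Å for C9-C4 proved 0.04 Å too long. The forecast of 2.35 Å for C3-C8 was right to the printed digit. How far have the bonds changed there? Charges and Wiberg bond orders were taken from GFN2-xTB. The forming bonds carry a bond order of 0.41 for C9-C4 at the saddle point and a bond order of 0.25 for C3-C8. The former alkene shows a bond order of 1.43 for C3-C9. The four diene carbons show a bond order of 1.42 for C4-C7, a bond order of 1.50 for C2-C8 and a bond order of 1.40 for C7-C2. Which partner gives up charge? The cyclopentadiene has given up electron density at the saddle point, and the substrate has taken up electron density at the saddle point.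

What is the barrier? Barriers count from the isolated molecules, as gas-phase electronic energy. For this step the computation gives a barrier that comes to 13.3 kcal/mol. The blind forecast of 13.0 kcal/mol for the barrier lay 0.3 kcal/mol too low. The overall step comes with a reaction energy of -28.0 kcal/mol between the separate, relaxed molecules of the two sides. The path was traced from one starting conformer. The carbonyl group on the alkene lies under the diene (endo), and the other approach is not told here.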